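What could the forecaster see, and what could it not? It saw the structures, the bonds that change, the level and the medium, and it saw no number of the calculation. The step as drawn is `[N-:7]=[N+:2]=[O:5].CCC[C:8]1=[CH:1]CCC1>>CCC[C@@:8]12CCC[C@@H:1]1[N:7]=[N:2][O:5]2`. The step drawn here, read from left to right, is a 1,3-dipolar cycloaddition of nitrous oxide to an alkene. Partner A is `[N-:7]=[N+:2]=[O:5]`, which bears N2, O5 and N7, and partner B is `CCC[C:8]1=[CH:1]CCC1`, which bears C1 and C8.

What can be read off the drawing? C8 bears the propyl group and C1 bears one hydrogen, and the two share the double bond of a five-membered carbon ring. Two bonds form, O5-C8 and N7-C1. C8-C1 drops to a single bond, and so does O5-N2. The product carries a new ring of five atoms fused to the carbon ring.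

The forecaster reasoned that partner A should be a poor partner in this step because it should be strongly stabilized as a free molecule. It expected the frontier orbitals of partner A to sit far from those of partner B. It expected the alkyl groups of partner B to raise its donor orbital and to help somewhat. The forecaster inferred a figure for the barrier from these points. The forecaster thought that N7 should be the nucleophilic end of partner A (probably a mistake, as in nitrous oxide that end is usually taken to be the oxygen) and should bond to C1. It expected positive character to build on C8. It guessed a distance for each forming bond and expected O5-C8 to be the longer one. The forecaster concluded that the transition state should be central.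

Each of these needs a number, and each number needs a stated basis. For every energy below, the level is B3LYP-D3(BJ)/def2-TZVP//B3LYP-D3(BJ)/def2-SVP in the gas phase, the energies are given in enthalpy and a barrier is counted from the separated molecules, unless something else is named.

How far apart do the frontier orbitals of the separated molecules lie? Partner A has the HOMO of partner A at -9.4 eV at B3LYP-D3(BJ)/def2-SVP and the LUMO of partner A at -0.5 eV at B3LYP-D3(BJ)/def2-SVP. Partner B has the HOMO of partner B at -6.3 eV at B3LYP-D3(BJ)/def2-SVP and the LUMO of partner B at 0.6 eV at B3LYP-D3(BJ)/def2-SVP. Of the two possible pairings, the gap from the HOMO of partner A to the LUMO of partner B at B3LYP-D3(BJ)/def2-SVP, 10.0 eV, is larger than the gap from the HOMO of partner B to the LUMO of partner A at B3LYP-D3(BJ)/def2-SVP, 5.8 eV.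

What does it cost to bring both molecules into their shapes at the saddle point, and what comes back from their contact? Here the 33.6 kcal/mol of electronic energy to distort partner A, the 8.7 kcal/mol of electronic energy to distort partner B and the electronic interaction energy of -21.8 kcal/mol between them add up to the barrier of 20.5 kcal/mol in electronic energy above the separated molecules at B3LYP-D3(BJ)/def2-SVP in the gas phase.

Is the step downhill overall? The calculation puts the balance at a reaction energy of -6.8 kcal/mol at B3LYP-D3(BJ)/def2-TZVP//B3LYP-D3(BJ)/def2-SVP in the gas phase, in enthalpy, between the separate, relaxed molecules of the two sides. How many stages must be crossed? The path has a single stage. The climb itself comes to a 23.9 kcal/mol barrier at B3LYP-D3(BJ)/def2-TZVP//B3LYP-D3(BJ)/def2-SVP in the gas phase, in enthalpy, above the separated molecules. The blind forecast of 27.0 kcal/mol for the barrier in enthalpy above the separated molecules at B3LYP-D3(BJ)/def2-TZVP//B3LYP-D3(BJ)/def2-SVP in the gas phase was 3.1 kcal/mol too high.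

Where do the forming bonds stand at the saddle point? The optimised structure has O5-C8 at 2.17 Å at the transition state. The forecast of 2.35 Å for O5-C8 was 0.18 Å too long. For the nitrogen-carbon bond, the same structure has N7-C1 at 2.03 Å. The forecast of 2.05 Å for N7-C1 was 0.02 Å too long, which counts as a hit. For scale, the path ends with O5-C8 at 1.46 Å at the product end of the path and N7-C1 at 1.47 Å.

Distances alone leave open how far the bonding has come, and that question needs a definition: by bond order is meant the Wiberg bond order in the IAO basis, by charge the IAO charge, at B3LYP-D3(BJ)/def2-SVP. The forming bonds carry a bond order of 0.28 for O5-C8 at the transition state and a bond order of 0.42 for N7-C1. Among the bonds of the two molecules, the calculation has a bond order of 1.44 for C8-C1, a bond order of 1.39 for O5-N2 and a bond order of 2.09 for N7-N2. Has charge crossed between the partners by this point? Partner B has given up 0.20 e of charge at the transition state, and partner A has taken up 0.20 e of charge at the transition state.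

What share of the whole path does that make? O5-C8 stands at 31% of its change in bond order at the transition state, and N7-C1 stands at 43% of its change in bond order. The two forming bonds have made 37% of their change in bond order on average. On the look of the saddle point, the blind forecast that the transition state would be central does not hold: the saddle point is early. On the same geometries the more reliable ωB97M-V/def2-TZVP gives this step a reaction energy of -15.9 kcal/mol in enthalpy.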